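`C[O:2][C:4](=O)[CH:1]=[CH2:5]`

We begin with the ring of four reacting atoms at the saddle point: C1, O2, C4 and C5. Let us write the step on the board: `C[O:2][C:4](=O)[CH:1]=[CH2:5]>>C[O:2][CH:1]1[C:4](=O)[CH2:5]1`. On the left, O2 and its methyl group are bonded to C4 in the ester group, and C1 and C5 are joined by a double bond. On the right, O2 is bonded to C1. So C4-O2 breaks and C1-O2 forms. C4-C5 forms as well, and C1-C5 drops to a single bond. The drawn product holds a three-membered ring of C1, C4 and C5, and C4 keeps its carbonyl oxygen.

What does this reorganisation cost, and where does the product end lie against the reactant end? And how far do those numbers differ from level to level? The saddle point and the minima on both sides are optimised at B3LYP-D3(BJ)/def2-SVP, and every other level we look at is a single point on these structures.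

The level is B3LYP-D3(BJ)/def2-SVP in the gas phase and the energies are given in electronic energy, unless something else is named; a barrier is counted from the minimum at the reactant end of the path. How high is the saddle point, then? The calculation gives a barrier of 86.1 kcal/mol in electronic energy above the minimum at the reactant end of the path at B3LYP-D3(BJ)/def2-SVP in the gas phase. For the two ends we have a reaction energy of 39.4 kcal/mol in electronic energy between the minima at the two ends of the path at B3LYP-D3(BJ)/def2-SVP in the gas phase.

What do the single points say about the saddle point, one name after another? The first yields a barrier of 85.7 kcal/mol in electronic energy above the minimum at the reactant end of the path at B3LYP/def2-SVP//B3LYP-D3(BJ)/def2-SVP in the gas phase. The two ends of the path come out with a reaction energy of 38.9 kcal/mol in electronic energy between the minima at the two ends of the path at B3LYP/def2-SVP//B3LYP-D3(BJ)/def2-SVP in the gas phase. And the shift against the level of the structures? Here, in electronic energy in the gas phase, the change from B3LYP-D3(BJ)/def2-SVP to B3LYP/def2-SVP//B3LYP-D3(BJ)/def2-SVP moves the barrier, counted from the minimum at the reactant end of the path, by 0.3 kcal/mol, which counts as about the same.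

On to the second name. What stands there for the same saddle point? We write down a barrier of 88.3 kcal/mol in electronic energy above the minimum at the reactant end of the path at M06-2X/def2-TZVP//B3LYP-D3(BJ)/def2-SVP in the gas phase. Beside it goes a reaction energy of 37.4 kcal/mol in electronic energy between the minima at the two ends of the path at M06-2X/def2-TZVP//B3LYP-D3(BJ)/def2-SVP in the gas phase. How large is the shift this time? We find that, in electronic energy in the gas phase, the change from B3LYP-D3(BJ)/def2-SVP to M06-2X/def2-TZVP//B3LYP-D3(BJ)/def2-SVP raises the barrier, counted from the minimum at the reactant end of the path, by 2.3 kcal/mol.

That leaves the third name. What do its single points give for the saddle point? The answer on the board is a barrier of 86.5 kcal/mol in electronic energy above the minimum at the reactant end of the path at ωB97M-V/def2-TZVP//B3LYP-D3(BJ)/def2-SVP in the gas phase. For the two ends we note a reaction energy of 38.3 kcal/mol in electronic energy between the minima at the two ends of the path at ωB97M-V/def2-TZVP//B3LYP-D3(BJ)/def2-SVP in the gas phase. One question remains, the shift against the level of the structures, and here, in electronic energy in the gas phase, the change from B3LYP-D3(BJ)/def2-SVP to ωB97M-V/def2-TZVP//B3LYP-D3(BJ)/def2-SVP moves the barrier, counted from the minimum at the reactant end of the path, by 0.4 kcal/mol, which counts as about the same.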